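`C=CC[N+:5](=[CH2:8])[O-:9].C1CC1[CH:6]=[CH2:1]>>C=CC[N:5]1[CH2:8][CH2:1][C@@H:6](C2CC2)[O:9]1`

`C=CC[N+:5](=[CH2:8])[O-:9].CC(=O)N[CH:6]=[CH2:1]>>C=CC[N:5]1[CH2:8][CH2:1][C@H:6](NC(C)=O)[O:9]1`

One class holds both reactions shown: taken from left to right as drawn, either one is a 1,3-dipolar cycloaddition of a nitrone to an alkene.

The single change between the two structures is the group on C6: a cyclopropyl ring in the cyclopropyl member, and an acetamido group, joined through its nitrogen, in the acetamido member. On the left-hand side of each reaction stand two molecules. One is the nitrone, with an allyl group on N5, a double bond from N5 to the methylene carbon C8, a formal positive charge on N5 and a formal negative charge on O9. The other is the alkene, in which C6 is doubly bonded to the terminal carbon C1. On the right-hand side stands one molecule, with a five-membered ring running N5, C8, C1, C6, O9 and back to N5. Two bonds form, C8-C1 and O9-C6. C8-N5 drops to a single bond. C1-C6 drops to a single bond. The formal charges are gone. The changed group stands directly on an atom whose bonds change: on the left-hand side on the alkene carbon C6, on the right-hand side on the ring carbon C6, bonded to O9 and C1.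

Only the medium changes; the reaction energies stay electronic and at B3LYP-D3(BJ)/def2-SVP; lower means more negative or less positive, and a lower member is named only where the two differ by more than 1.0 kcal/mol; a reaction energy is, for both members, the difference between the separate, relaxed molecules of the two sides, left-hand side subtracted from right-hand side; in the solvent model no structure is relaxed again: reactants and products stand as optimised in the gas phase. In the gas phase the reaction energy of the cyclopropyl member is -31.9 kcal/mol and that of the acetamido member -32.2 kcal/mol; neither is named as the lower, since 0.3 kcal/mol is too close to call. In a conductor-like polarizable continuum model of acetonitrile the cyclopropyl member shows a reaction energy of -29.0 kcal/mol, the acetamido member one of -27.9 kcal/mol; the cyclopropyl member's reaction energy is the lower of the two, by 1.1 kcal/mol. Subtracting the cyclopropyl member's reaction energy from the acetamido member's gives the energy of a formal exchange: the acetamido member's reaction forwards, the cyclopropyl member's backwards. The step from the gas phase to the conductor-like model of acetonitrile changes the reaction energy of the cyclopropyl member by +2.9 kcal/mol and that of the acetamido member by +4.3 kcal/mol; that takes the difference from -0.3 kcal/mol to +1.1 kcal/mol: a change of 1.4 kcal/mol. In this class, where 286 pairs of 353 reactions are counted, 0.7 kcal/mol is the median size of a difference's change, 3.9 kcal/mol that of a reaction energy's shift; in eight pairs out of ten the change is 1.4 kcal/mol or less; ranking is possible in the gas phase for 195 pairs: in the conductor-like model of acetonitrile the ranking comes out the same in 161, opposite in none, too close to call in 34; the pairs counted for the class include this pair. For a pair of the class that was not counted, no correction is applied: the difference in the gas phase is taken over in the conductor-like model of acetonitrile, and eight times out of ten that misses by 1.4 kcal/mol or less; the lower member stays the lower in 161 of 195 pairs that can be ranked; a difference changes by 0.7 kcal/mol in the median, a reaction energy on its own shifts by 3.9 kcal/mol: at least twice as much; what is measured is the change of medium, not the error of the continuum model. In this pair the difference changes by 1.4 kcal/mol, within the rule's 1.4 kcal/mol; and a ranking is possible in the conductor-like model of acetonitrile (the cyclopropyl member lower) but not in the gas phase.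

How often such an estimate holds was counted on some computed cases of the class; for further cases it may hold less often.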